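Look at what sits around the reacting atoms. In `CC[C:2]1([CH3:5])N[CH:9]1O` the three-membered ring is made of C2, C9 and a nitrogen. C2 bears an ethyl group and the methyl group C5, one of whose hydrogens is H5. C9 bears a hydroxy group and one hydrogen. The partner `C[C:3]#[CH:6]` is a terminal alkyne: C3 bears a methyl group and C6 bears the alkyne hydrogen.

Set the reactants beside the product `CC[C:2](N[CH:9](O)[C:3](C)=[CH2:6])=[CH2:5]` and four bonds differ. C6-H5 forms and C9-C3 forms. C5-H5 breaks and C9-C2 breaks, which opens the small ring. C2-C5 rises to a double bond, and the nitrogen now joins that alkene carbon to C9. The triple bond C3-C6 is drawn as a double bond in the product. The atoms H5, C5, C2, C9, C3 and C6 make up a ring of six at the transition state.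

What would one expect from the drawings alone? The forecaster reasoned that breaking a carbon-carbon single bond while pulling a hydrogen off a plain methyl group should be costly. It reasoned that an alkyne should be a poor taker of such a transfer. Against this, the forecaster argued that opening the small ring should pay back a good part of the cost. It thought that the nitrogen lone pair next to C2 and the hydroxy group on C9 should help as well. For the geometry, the forecaster assumed that a bond in a three-membered ring should lengthen readily. It expected the ring bond to be much stretched at the transition state, and it expected the hydrogen to sit closer to C5 than to C6. The forecaster concluded that C9-C2 would be the further along of the two breaking bonds.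

Now the geometry. The saddle point has C6-H5 at 1.26 Å and C9-C3 at 2.39 Å and C5-H5 at 1.49 Å and C9-C2 at 1.83 Å at the transition state. The guess that the hydrogen would sit closer to C5 than to C6 did not hold. On the ring bond: the forecast of 2.25 Å for C9-C2 is 0.42 Å longer than the calculated value. On the methyl hydrogen: the forecast of 1.35 Å for C5-H5 is 0.14 Å shorter than the calculated value and counts as a hit.

How far has each bond come? A word on the measure: charges are IAO charges and bond orders are Wiberg bond orders in the IAO basis, at B3LYP-D3(BJ)/def2-SVP on the data set's geometries. For the hydrogen, C5-H5 stands at 64% of its change in bond order at the transition state, and C6-H5 stands at 60% of its change in bond order. The calculation says of this pair that C5-H5 and C6-H5 are about equally far along at the transition state. For the two bonds at C9, C9-C2 stands at 43% of its change in bond order at the transition state, and C9-C3 stands at 32% of its change in bond order. Setting the hydrogen transfer against the new carbon-carbon bond, C6-H5 is further along than C9-C3 at the transition state. On the two breaking bonds: the blind forecast that C9-C2 would be further along than C5-H5 at the transition state has the numbers leaning against it: they put C5-H5 ahead, though not by enough on every measure for a firm call. Over the whole ring of six, on average the four forming and breaking bonds stand at 50% of their change in bond order at the transition state, and the saddle point is central.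

Where does the charge sit on the hydrogen and its two carbons? The calculation gives 0.15 e on H5 at the transition state, -0.38 e on C5 and -0.31 e on C6.

Only now the energies. For these, the level is B3LYP-D3/TZVP in the gas phase and the energies are given in electronic energy, unless something else is named; a barrier is counted from the separate reactants, each as the data set optimised it on its own. Bond orders and charges are ours, at B3LYP-D3(BJ)/def2-SVP on the geometries of the RGD1 data set; the energies are that set's own, at B3LYP-D3/TZVP; the set assigned the saddle point to this reaction with a trained classifier, and it reports no path followed from it at a DFT level. The calculation gives a barrier in electronic energy at B3LYP-D3/TZVP in the gas phase (above the separate reactants, each as the data set optimised it on its own) that comes to 65.9 kcal/mol. On the height of the barrier: the blind forecast of 38.0 kcal/mol for the barrier in electronic energy at B3LYP-D3/TZVP in the gas phase (above the separate reactants, each as the data set optimised it on its own) lies 27.9 kcal/mol under the calculated value. For the two sides the calculation gives a reaction energy in electronic energy at B3LYP-D3/TZVP in the gas phase (between the molecules of the two sides, each as the data set optimised it on its own) that comes to -45.0 kcal/mol. The way back from the open-chain product meets a 110.9 kcal/mol reverse barrier in electronic energy at B3LYP-D3/TZVP in the gas phase (above the product as the data set optimised it on its own).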